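The reactant `O=C[C:9]([O:2][CH:6]=O)=[CH2:5]` carries three groups on C9: an aldehyde group, the terminal methylene carbon C5 through a double bond, and the oxygen O2. O2 in turn bears the formyl carbon C6, so that the molecule is a formate ester of an enol. In the product `O=C[C:9](=[O:2])[CH2:5][CH:6]=O` the formyl group stands on C5, and C9 has become a ketone carbon flanked by the old aldehyde group and the new methylene unit. The formyl group therefore moves from oxygen to carbon across the three atoms O2, C9 and C5. Read bond by bond, C6-C5 forms and C6-O2 breaks. C9-O2 rises to a double bond, while C9-C5 drops to a single bond. At the saddle point the reacting atoms C6, O2, C9 and C5 form a ring of four atoms. The saddle point and the minima on both sides of it were optimised at B3LYP-D3(BJ)/def2-SVP, in the gas phase; every other level enters as a single point on those geometries.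

Two questions are open. How high does the migrating formyl carbon have to be carried above the reactant minimum, and how far does that height depend on the level at which the energy is evaluated? How do the two ends of the path, which hold the same count of double bonds, stand against each other? As a convention for what comes next, barriers are counted from the minimum at the reactant end of the path; unless something else is named they are given in electronic energy, in the gas phase, at B3LYP-D3(BJ)/def2-SVP.

For the height of the saddle point, on the geometries optimised at B3LYP-D3(BJ)/def2-SVP, the saddle point's and those of the minima on both sides, the barrier in electronic energy above the minimum at the reactant end of the path in the gas phase comes to 46.8 kcal/mol at B3LYP-D3(BJ)/def2-SVP, 47.2 kcal/mol at B3LYP/def2-SVP, 50.6 kcal/mol at M06-2X/def2-TZVP and 47.8 kcal/mol at ωB97M-V/def2-TZVP.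

The energies of the two ends come next, in the same order of levels. The geometry's own level yields a reaction energy in electronic energy between the minima at the two ends of the path at B3LYP-D3(BJ)/def2-SVP in the gas phase that comes to 0.4 kcal/mol. With the dispersion term left out, the calculation finds a reaction energy in electronic energy between the minima at the two ends of the path at B3LYP/def2-SVP//B3LYP-D3(BJ)/def2-SVP in the gas phase that comes to 0.5 kcal/mol. The third level returns a reaction energy in electronic energy between the minima at the two ends of the path at M06-2X/def2-TZVP//B3LYP-D3(BJ)/def2-SVP in the gas phase that comes to 0.8 kcal/mol. The fourth has a reaction energy in electronic energy between the minima at the two ends of the path at ωB97M-V/def2-TZVP//B3LYP-D3(BJ)/def2-SVP in the gas phase that comes to -1.2 kcal/mol.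

There remain the shifts of the barrier against the geometry's own level. In electronic energy in the gas phase, the change from B3LYP-D3(BJ)/def2-SVP to B3LYP/def2-SVP//B3LYP-D3(BJ)/def2-SVP moves the barrier, counted from the minimum at the reactant end of the path, by 0.4 kcal/mol, which counts as about the same. In electronic energy in the gas phase, the change from B3LYP-D3(BJ)/def2-SVP to M06-2X/def2-TZVP//B3LYP-D3(BJ)/def2-SVP raises the barrier, counted from the minimum at the reactant end of the path, by 3.9 kcal/mol.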